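For the reaction `COC(=O)C[N+:5](=[CH2:7])[O-:8].CC[C:2]#[CH:3]>>CC[C:2]1=[CH:3][O:8][N:5](CC(=O)OC)[CH2:7]1`, how high is the barrier at each level of theory available, and how far does each stand from the level that supplied the structures?

Two new bonds have to be made, C7-C2 and O8-C3, and no bond has to be broken outright. C7-N5 drops to a single bond, and C2-C3 drops to a double bond. On the left, C7 is the methylene end of the nitrone, O8 is its oxygen, and N5 stands between them, carrying the formal positive charge and a methylene group that leads to the ester group. In the other molecule, C2 carries the ethyl group and C3 is the terminal carbon with its hydrogen. The ethyl-bearing carbon therefore ends up bonded to C7, and the terminal carbon ends up bonded to O8. The drawn product has a five-membered ring of C2, C3, O8, N5 and C7, and it has no formal charges.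

The step drawn here, read from left to right, is a 1,3-dipolar cycloaddition of a nitrone to an alkyne.

At the saddle point the reacting atoms form a ring of five atoms. That saddle point and the minima on both sides were optimised at B3LYP-D3(BJ)/def2-SVP, and every other level is a single point on those structures. Here the level is B3LYP-D3(BJ)/def2-SVP in the gas phase, energies are told in electronic energy and a barrier is measured from the separated molecules, save where something else is named.

Three questions are open. How high is the barrier where the structures were found? What does each single point give for this saddle point? And how far does each of those barriers stand from the first?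

The optimisation itself comes with a barrier of 6.5 kcal/mol at B3LYP-D3(BJ)/def2-SVP in the gas phase, in electronic energy, above the separated molecules. The first single point yields a barrier of 13.1 kcal/mol at M06-2X/def2-TZVP//B3LYP-D3(BJ)/def2-SVP in the gas phase, in electronic energy, above the separated molecules. The second delivers a barrier of 10.0 kcal/mol at PBE0-D3(BJ)/def2-TZVP//B3LYP-D3(BJ)/def2-SVP in the gas phase, in electronic energy, above the separated molecules. The third brings a barrier of 14.4 kcal/mol at ωB97X-D/def2-TZVP//B3LYP-D3(BJ)/def2-SVP in the gas phase, in electronic energy, above the separated molecules.

What about the other end of the step, the product against the two starting molecules? The optimised minima come with a -52.6 kcal/mol reaction energy at B3LYP-D3(BJ)/def2-SVP in the gas phase, in electronic energy, between the separate, relaxed molecules of the two sides. The first single point yields a -50.2 kcal/mol reaction energy at M06-2X/def2-TZVP//B3LYP-D3(BJ)/def2-SVP in the gas phase, in electronic energy, between the separate, relaxed molecules of the two sides. The second delivers a -53.6 kcal/mol reaction energy at PBE0-D3(BJ)/def2-TZVP//B3LYP-D3(BJ)/def2-SVP in the gas phase, in electronic energy, between the separate, relaxed molecules of the two sides. The third brings a -49.8 kcal/mol reaction energy at ωB97X-D/def2-TZVP//B3LYP-D3(BJ)/def2-SVP in the gas phase, in electronic energy, between the separate, relaxed molecules of the two sides.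

Back at the saddle point, the shifts remain, taken in the same order. Beginning with the first single point, in electronic energy in the gas phase, the change from B3LYP-D3(BJ)/def2-SVP to M06-2X/def2-TZVP//B3LYP-D3(BJ)/def2-SVP raises the barrier, counted from the separated molecules, by 6.6 kcal/mol. For the second, in electronic energy in the gas phase, the change from B3LYP-D3(BJ)/def2-SVP to PBE0-D3(BJ)/def2-TZVP//B3LYP-D3(BJ)/def2-SVP raises the barrier, counted from the separated molecules, by 3.5 kcal/mol. Finally, in electronic energy in the gas phase, the change from B3LYP-D3(BJ)/def2-SVP to ωB97X-D/def2-TZVP//B3LYP-D3(BJ)/def2-SVP raises the barrier, counted from the separated molecules, by 7.9 kcal/mol.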